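`CC(=O)c1ccc([C@@H:4]([F:9])[CH2:5][SiH3:3])cc1`

Three bonds to sort out here, Si3-F9, Si3-C5 and C4-F9, in this reaction: `CC(=O)c1ccc([C@@H:4]([F:9])[CH2:5][SiH3:3])cc1>>CC(=O)c1ccc([CH:4]=[CH2:5])cc1.[F:9][SiH3:3]`. As drawn, from left to right, this step is a four-centre beta-elimination of a 2-substituted ethylsilane.

The left side is one molecule, `CC(=O)c1ccc([C@@H:4]([F:9])[CH2:5][SiH3:3])cc1`: a benzene ring with an acetyl group on one carbon and, para to it, a two-carbon chain. C4 is the benzylic carbon of that chain. It bears F9 and one hydrogen, and it is a stereocentre with its configuration drawn. C5 is the methylene at the end of the chain, and it bears the silicon Si3, which has three hydrogens of its own. The reacting atoms make one unbranched line as drawn: F9, C4, C5, Si3.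

The right side is two molecules. The first, `[CH2:5]=[CH:4]c1ccc(C(C)=O)cc1`, is para-acetylstyrene, with a vinyl group where the two-carbon chain stood. The second, `[F:9][SiH3:3]`, is fluorosilane: Si3 with F9 and the three hydrogens. Si3-F9 is the new bond, and it joins the two ends of that line of atoms. Si3-C5 breaks, and C4-F9 breaks. C5-C4 rises to a double bond. The vinyl carbons bear neither fluorine nor silicon. C4 is a stereocentre on the left side alone, and its drawn configuration is gone on the right.

The class is one in which one molecule becomes two; energies, geometries and harmonic frequencies alike come from B3LYP-D3(BJ)/def2-SVP, gas phase; for both reaction energies the reactant side's energy is taken off the product side's: a difference between the separate, relaxed molecules of the two sides; each species counts as an ideal gas at 1 atm, 298.15 K. This step's reaction energy: -9.8 kcal/mol in electronic energy, -22.4 kcal/mol in free energy; the correction is -12.6 kcal/mol. By itself the entropy term is -11.0 kcal/mol: each of the two products has translation and rotation of its own, where the one reactant had a single share; the remaining -1.6 kcal/mol of the correction comes from zero-point energy and thermal enthalpy. For the 8,144 computed steps of whatever class in which one molecule becomes two, the largest with 24 non-hydrogen atoms, -15.1 kcal/mol is the median correction, and from -17.1 kcal/mol to -13.3 kcal/mol lie four in five; for a similar step of a class not counted here: take 15.1 kcal/mol off its electronic reaction energy; margin 2.0 kcal/mol. The margin is too narrow for some kinds of splitting, though, which take off about 18 kcal/mol. Among 158 counted steps of this class the median correction is -13.3 kcal/mol; -14.4 kcal/mol to -12.7 kcal/mol holds four in five; this step's own correction lies over that range. For a further step of the class: take 13.3 kcal/mol off its electronic reaction energy to obtain the one in free energy; margin 1.1 kcal/mol (how far that range reaches from its median); both margins are on the correction between the two kinds of energy, neither on the level's own error. This step by the coarser rule: -24.9 kcal/mol, against -22.4 kcal/mol from the calculation, a gap of 2.5 kcal/mol, outside that rule's margin of 2.0 kcal/mol. With the class's median instead, -9.8 kcal/mol less 13.3 kcal/mol makes -23.1 kcal/mol, 0.7 kcal/mol away from the computed -22.4 kcal/mol, inside the class's margin of 1.1 kcal/mol; here the class's rule comes nearer; a step beyond the end of the class's range that lies nearer the median can still lie inside the class's margin, which is that range's longer side.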